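Notes to self on a ring closure between two small molecules, forecast against calculation. What the forecaster could see: the two drawn reactants, the drawn product, the list of bonds that change, and the method. What it could not see: any energy, any length, any bond order from the calculation.

The structures come before anything else. Partner A is `C[N-:7][N+:8]#[C:9]C(F)(F)F`, which bears N7, N8 and C9, and partner B is `[CH:5]#[C:6]C(C)C`, which bears C5 and C6. In partner A the chain runs N7, N8, C9; a methyl group sits on N7 and a trifluoromethyl group on C9. In partner B the isopropyl group sits on C6, and C5 carries only a hydrogen. The whole reaction reads `C[N-:7][N+:8]#[C:9]C(F)(F)F.CC(C)[C:6]#[CH:5]>>CC(C)[c:6]1[c:9](C(F)(F)F)[n:8][n:7](C)[cH:5]1`. Two bonds form: C9-C6 is a new bond and N7-C5 is a new bond. The product `CC(C)c1cn(C)nc1C(F)(F)F` contains a ring of five atoms as drawn.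

Now the forecast, retold briefly. The forecaster reasoned that the trifluoromethyl group makes C9 the electrophilic end of partner A. It reasoned that C9 would normally pair with the unsubstituted carbon C5. The forecaster judged the orientation asked about to be the electronically disfavoured one, and it thought the isopropyl group on C6 would get in the way of the approaching C9. Both effects should push the barrier up and even out the two forming bonds. On the energy side, the forecaster assumed an electronic barrier of no great size, and it expected the loss of translational and rotational freedom on joining two molecules to add to it. For the geometry it expected both forming bonds to be long still, and it expected N7-C5 to be the longer of the two. With the ring unclosed and the alkyne only slightly bent, the forecaster concluded that the transition state would lie on the early side.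

On to the computed saddle point, where the reacting atoms form a ring of five atoms. The optimised structure has C9-C6 measuring 2.36 Å at the transition state. The forecast of 2.25 Å for C9-C6 was 0.11 Å too short, which counts as a hit. For reference, the same contact ends as C9-C6 measuring 1.42 Å at the product end of the path. The other contact appears as N7-C5 measuring 2.43 Å at the transition state. On this nitrogen-carbon distance, the forecast of 2.42 Å for N7-C5 was 0.01 Å too short, which counts as a hit. The vibration along the path is a single imaginary frequency of 313i cm-1.

A convention is needed for what comes next: by bond order is meant the Wiberg bond order in the IAO basis, by charge the IAO charge, at B3LYP-D3(BJ)/def2-SVP. The bonding at the saddle point amounts to a C9-C6 bond order of 0.21 at the transition state and an N7-C5 bond order of 0.19. Converted to progress, on average the two forming bonds stand at 16% of their change in bond order. As to where the saddle point lies on the path, the blind forecast that the transition state would be early holds: this is an early transition state.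

Energies close the notes, and they need their own convention: energies are given in free energy (harmonic, 1 atm) at M06-2X/def2-TZVP//B3LYP-D3(BJ)/def2-SVP in the gas phase, unless something else is named, and a barrier is counted from the separated molecules. Splitting the electronic barrier into its parts, the 10.5 kcal/mol of electronic energy to distort partner A, the 5.5 kcal/mol of electronic energy to distort partner B and the electronic interaction energy of -12.5 kcal/mol between them add up to the barrier of 3.5 kcal/mol in electronic energy above the separated molecules at B3LYP-D3(BJ)/def2-SVP in the gas phase. The product side lies at a reaction energy of -92.8 kcal/mol in free energy (harmonic, 1 atm) between the separate, relaxed molecules of the two sides at M06-2X/def2-TZVP//B3LYP-D3(BJ)/def2-SVP in the gas phase. The climb itself comes out as a 24.7 kcal/mol barrier in free energy (harmonic, 1 atm) above the separated molecules at M06-2X/def2-TZVP//B3LYP-D3(BJ)/def2-SVP in the gas phase. The blind forecast of 23.5 kcal/mol for the barrier in free energy (harmonic, 1 atm) above the separated molecules at M06-2X/def2-TZVP//B3LYP-D3(BJ)/def2-SVP in the gas phase was 1.2 kcal/mol too low, which counts as a hit.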